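`CC[N+:5](=[CH2:9])[O-:4].FC[C:8]#[CH:7]>>CC[N:5]1[CH2:9][CH:7]=[C:8](CF)[O:4]1`

`CC[N+:5](=[CH2:9])[O-:4].c1cc(C[C:8]#[CH:7])co1>>CC[N:5]1[CH2:9][CH:7]=[C:8](Cc2ccoc2)[O:4]1`

As drawn, from left to right, either reaction is a 1,3-dipolar cycloaddition of a nitrone to an alkyne.

The fluoro member and the 3-furyl member start from one and the same nitrone. Its nitrogen, N5, carries an ethyl group, a double bond to the methylene carbon C9 and a single bond to O4; N5 bears the positive charge and O4 the negative one. The partner in each case is a terminal alkyne: C7 is the end carbon with its hydrogen, and C8 is the inner carbon, which carries a methylene group. Two new bonds form in the same step: C9-C7 at one end of the nitrone and O4-C8 at the other. C9-N5 drops to a single bond, C7-C8 drops from a triple to a double bond, and the drawing shows no bond that breaks outright. The changed group hangs on the methylene carbon attached to C8: a fluorine atom in the fluoro member, a 3-furyl group in the 3-furyl member. That puts the group next to a reacting atom, on the carbon beside C8. Each product is a neutral five-membered ring running N5, C9, C7, C8, O4, with the ethyl group on N5.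

Both media use one set of geometries, optimised in the gas phase; no lower barrier is named where the two lie within 1.0 kcal/mol; all barriers here are electronic energies from one level, B3LYP-D3(BJ)/def2-SVP; the zero of both barriers is the separated molecules.

For the fluoro member the barrier in the gas phase is 5.3 kcal/mol, for the 3-furyl member it is 5.8 kcal/mol, a gap of 0.5 kcal/mol: too close to call.

In a conductor-like polarizable continuum model of acetonitrile the barrier is 8.7 kcal/mol for the fluoro member and 10.5 kcal/mol for the 3-furyl member: the two lie 1.8 kcal/mol apart, and the fluoro member has the lower barrier.

The change from the gas phase to the conductor-like model of acetonitrile moves the fluoro member's barrier by +3.4 kcal/mol and the 3-furyl member's by +4.7 kcal/mol; with its sign, as the 3-furyl member's barrier less the fluoro member's, the gap reads +0.5 kcal/mol and then +1.8 kcal/mol: a move of 1.3 kcal/mol.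

For the 334 pairs counted in this class, which 339 reactions make up, barriers move by 4.0 kcal/mol in the median, gaps by 0.4 kcal/mol, each taken without its sign; in eight of ten pairs the gap moves by 0.8 kcal/mol at most; 224 of the pairs have a gap that is called in the gas phase: in the conductor-like model of acetonitrile the order is kept in 197 of these, turned round in 1 and too close to call in 26; this pair is one of those counted.

If a further pair of this class is in question, the gap in the gas phase carries over to the conductor-like model of acetonitrile as it is, within 0.8 kcal/mol in eight cases of ten; a single barrier is another matter: its median move, 4.0 kcal/mol, is at least twice the gap's, 0.4 kcal/mol; these numbers leave aside how near the continuum model comes to the truth.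

With 1.3 kcal/mol, the move of this pair's gap lies beyond the allowance of 0.8 kcal/mol; too close to call in the gas phase, the pair's order is called in the conductor-like model of acetonitrile: the fluoro member has the lower barrier.

How often such an estimate holds was counted on some computed cases of the class; for further cases it may hold less often.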